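`CC(C)[C:8](=O)[O:6]/[C:1](C)=[CH:9]\[C:2](C(F)(F)F)=[O:3]`

Let me look at what is drawn. C8 is a carbonyl carbon carrying an isopropyl group, and it is tied through O6 to C1. C1 bears a methyl group and a double bond to C9. C9 carries one hydrogen and is joined to C2. C2 bears a trifluoromethyl group and a double bond to O3. The whole reaction is `CC(C)[C:8](=O)[O:6]/[C:1](C)=[CH:9]\[C:2](C(F)(F)F)=[O:3]>>CC(C)[C:8](=O)[O:3]/[C:2](C(F)(F)F)=[CH:9]\[C:1](C)=[O:6]`. So the acyl group moves from O6 to O3. O3-C8 forms and O6-C8 breaks. C2-C9 rises to a double bond, and so does C1-O6. O3-C2 drops to a single bond, and so does C9-C1.

Now the questions. How high is the saddle point between `C/C(=C/C(=O)C(F)(F)F)OC(=O)C(C)C` and `CC(=O)/C=C(\OC(=O)C(C)C)C(F)(F)F`? What do I even mean by the barrier, with one saddle point and several correct numbers? Does the number shift with the kind of energy? Does it shift with the level of theory?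

I fix a convention before anything else. Unless something else is named, an energy here is an electronic energy at ωB97M-V/def2-TZVP on geometries from B3LYP-D3(BJ)/def2-SVP in the gas phase, and a barrier is counted from the reactant at its lowest located minimum. I start from the bare electronic energy. The step has a barrier of 14.7 kcal/mol in electronic energy above the reactant at its lowest located minimum at ωB97M-V/def2-TZVP//B3LYP-D3(BJ)/def2-SVP in the gas phase.

Now I add zero-point energy. That brings me to a barrier of 14.1 kcal/mol in electronic energy with zero-point energy above the reactant at its lowest located minimum at ωB97M-V/def2-TZVP//B3LYP-D3(BJ)/def2-SVP in the gas phase. Seen from the level of the geometries, going from electronic energy to electronic energy with zero-point energy at B3LYP-D3(BJ)/def2-SVP in the gas phase moves the barrier, counted from the reactant at its lowest located minimum, by 0.6 kcal/mol, which counts as about the same.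

Enthalpy is my next stop. The step shows a barrier of 13.7 kcal/mol in enthalpy above the reactant at its lowest located minimum at ωB97M-V/def2-TZVP//B3LYP-D3(BJ)/def2-SVP in the gas phase.

I move on and take the harmonic treatment to begin with. The calculation has a barrier of 15.5 kcal/mol in free energy (harmonic, 1 atm) above the reactant at its lowest located minimum at ωB97M-V/def2-TZVP//B3LYP-D3(BJ)/def2-SVP in the gas phase. The free energy of activation is the free-energy gap between the saddle point and the reactant, the quantity that goes into the rate constant of the step. Seen from the level of the geometries, going from electronic energy to free energy (harmonic, 1 atm) at B3LYP-D3(BJ)/def2-SVP in the gas phase moves the barrier, counted from the reactant at its lowest located minimum, by 0.7 kcal/mol, which counts as about the same.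

On to the low modes. Treated after Grimme, they leave a barrier of 14.8 kcal/mol in free energy (low modes after Grimme, 1 atm) above the reactant at its lowest located minimum at ωB97M-V/def2-TZVP//B3LYP-D3(BJ)/def2-SVP in the gas phase.

The standard state comes next. Changing it, I land on a barrier of 14.8 kcal/mol in free energy (low modes after Grimme, 1 M) above the reactant at its lowest located minimum at ωB97M-V/def2-TZVP//B3LYP-D3(BJ)/def2-SVP in the gas phase. The harmonic counterpart is a barrier of 15.5 kcal/mol in free energy (harmonic, 1 M) above the reactant at its lowest located minimum at ωB97M-V/def2-TZVP//B3LYP-D3(BJ)/def2-SVP in the gas phase.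

That settles the kinds of energy, so I turn to the level of theory. I hold the geometries still and change the method. What does each method give? With the saddle point and the minima on both sides kept as optimised at B3LYP-D3(BJ)/def2-SVP, the barrier in electronic energy above the reactant at its lowest located minimum in the gas phase comes to 12.4 kcal/mol at B3LYP-D3(BJ)/def2-SVP, 12.3 kcal/mol at B3LYP/6-31G(d), 12.9 kcal/mol at PBE0-D3(BJ)/def2-TZVP, 15.1 kcal/mol at ωB97X-D/6-311+G(d,p) and 14.7 kcal/mol at ωB97M-V/def2-TZVP.

I take three of them one at a time, each set against the level of the geometries. Going from B3LYP-D3(BJ)/def2-SVP to B3LYP/6-31G(d)//B3LYP-D3(BJ)/def2-SVP, in electronic energy in the gas phase, moves the barrier, counted from the reactant at its lowest located minimum, by 0.1 kcal/mol, which counts as about the same. Next, going from B3LYP-D3(BJ)/def2-SVP to PBE0-D3(BJ)/def2-TZVP//B3LYP-D3(BJ)/def2-SVP, in electronic energy in the gas phase, moves the barrier, counted from the reactant at its lowest located minimum, by 0.5 kcal/mol, which counts as about the same. And going from B3LYP-D3(BJ)/def2-SVP to ωB97X-D/6-311+G(d,p)//B3LYP-D3(BJ)/def2-SVP, in electronic energy in the gas phase, raises the barrier, counted from the reactant at its lowest located minimum, by 2.7 kcal/mol.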